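`C=[CH:5][O:3][CH2:6][NH2:9]`

A vinyl group on the ether oxygen O3, an amino group on the methylene carbon C6: `C=[CH:5][O:3][CH2:6][NH2:9]>>[O:3]=[CH2:6].C=[CH:5][NH2:9]`. A carbon-nitrogen bond forms, a carbon-nitrogen bond breaks, a carbon-oxygen bond breaks and a carbon-oxygen single bond becomes a double bond: this step and the other members of its class, steps that start from one molecule, taken from two public data sets and computed anew, share this pattern of bonds. The class takes in which changing bonds share an atom and leaves out all else in a structure; in size the members go up to 10 non-hydrogen atoms. The one molecule here, `C=[CH:5][O:3][CH2:6][NH2:9]`, is an ether with two different carbons on O3. C5 is the inner carbon of the vinyl group; it bears one hydrogen and a double bond to an unlabelled methylene end. C6 is a methylene carbon; it bears two hydrogens and the amino nitrogen N9, which carries two hydrogens of its own. The reacting atoms run in a chain as drawn: C5, O3, C6, N9. The amino nitrogen changes carbon: C6-N9 breaks and N9-C5 forms. The ether oxygen gives up its vinyl carbon: C5-O3 breaks, and C6-O3 rises to a double bond. At the saddle point the reacting atoms form a ring of four atoms. New on the product side are two separate molecules: formaldehyde, `[CH2:6]=[O:3]`, where O3 now bears C6 alone through the double bond, and vinylamine, `C=[CH:5][NH2:9]`, where C5 now bears N9 in the place O3 held. Geometries from B3LYP-D3(BJ)/def2-SVP; on them electronic energies in the gas phase, barriers from the minimum at the reactant end of the path. The barrier of this step: 60.4 kcal/mol at B3LYP-D3(BJ)/def2-SVP; 59.1 kcal/mol at ωB97M-V/def2-TZVP; the move, -1.3 kcal/mol. That move has a median of +1.0 kcal/mol in its class (128 steps computed alike) and runs from -1.4 kcal/mol to +4.9 kcal/mol in eight of ten: this step lies inside that span. The allowance, 3.9 kcal/mol, is larger than the class's median move, +1.0 kcal/mol: on a next step of this class computed alike expect the barrier at ωB97M-V/def2-TZVP within 3.9 kcal/mol of the barrier at B3LYP-D3(BJ)/def2-SVP with the median added, as in eight of ten or more of these steps; on a single step the median may bring the sum nearer or take it further off. With nothing added this step's barrier at B3LYP-D3(BJ)/def2-SVP lies 1.3 kcal/mol from the one at ωB97M-V/def2-TZVP; the class's median brings it to 61.4 kcal/mol, which is 2.3 kcal/mol off: within the allowance; on this step the median added makes the miss larger, not smaller. The 128 steps counted include this step.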